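Question: for the addition of `C[C:8](=[O:6])O` to `[CH2:5]=[C:4](C)N` that gives `CC1(N)COC1(C)O`, how high is the barrier, and how does the number depend on the level at which the energy is evaluated?

Answer. Two bonds have to be made: C8-C4 forms between the carbonyl carbon of the acid and the amino-bearing carbon of the alkene, and O6-C5 forms between the carbonyl oxygen and the methylene end. In the same step C4-C5 drops to a single bond, and C8-O6 drops to a single bond as well. The labelled equation is `C[C:8](O)=[O:6].C[C:4](N)=[CH2:5]>>C[C:8]1(O)[O:6][CH2:5][C:4]1(C)N`. The product as drawn holds a ring of four members, made of three carbons and one oxygen; C8 keeps its methyl and hydroxyl groups, and C4 keeps its methyl and amino groups. At the saddle point the reacting atoms C8, O6, C5 and C4 form a ring of four atoms.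

What remains open is the height of the climb and what each level makes of it. A convention comes before any energy: the level is B3LYP-D3(BJ)/def2-SVP in the gas phase and the energies are given in electronic energy, unless something else is named; a barrier is counted from the separated molecules. The geometry's own level yields a barrier in electronic energy above the separated molecules at B3LYP-D3(BJ)/def2-SVP in the gas phase that comes to 67.8 kcal/mol.

What does the same level give once its dispersion term is left out? The answer is a barrier in electronic energy above the separated molecules at B3LYP/def2-SVP//B3LYP-D3(BJ)/def2-SVP in the gas phase that comes to 74.5 kcal/mol. As for the term itself, at B3LYP-D3(BJ)/def2-SVP, in electronic energy, the D3(BJ) dispersion term lowers the barrier, counted from the separated molecules, by 6.7 kcal/mol.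

Next come the two single-point levels with the triple-zeta basis set. The Minnesota level returns a barrier in electronic energy above the separated molecules at M06-2X/def2-TZVP//B3LYP-D3(BJ)/def2-SVP in the gas phase that comes to 71.2 kcal/mol. Against the geometry's own level, in electronic energy in the gas phase, the change from B3LYP-D3(BJ)/def2-SVP to M06-2X/def2-TZVP//B3LYP-D3(BJ)/def2-SVP raises the barrier, counted from the separated molecules, by 3.3 kcal/mol.

The remaining level supplies a barrier in electronic energy above the separated molecules at ωB97M-V/def2-TZVP//B3LYP-D3(BJ)/def2-SVP in the gas phase that comes to 70.0 kcal/mol. Set against the starting value, in electronic energy in the gas phase, the change from B3LYP-D3(BJ)/def2-SVP to ωB97M-V/def2-TZVP//B3LYP-D3(BJ)/def2-SVP raises the barrier, counted from the separated molecules, by 2.2 kcal/mol.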